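How high is the barrier of this step, given that one saddle point can be quoted as several different numbers?

Let us begin with the drawing: `[CH:9]#[N+:7][CH2-:1].COC(OC)[C:5]1=[CH:3]CCC1>>COC(OC)[C@:5]12CCC[C@H:3]1[CH2:1][N:7]=[CH:9]2`. The left-hand molecule is a chain of three atoms, with C9 triply bonded to N7 and N7 singly bonded to C1. C9 carries one hydrogen and C1 carries two, while N7 bears a formal positive charge and C1 a formal negative one. The right-hand molecule is a ring of five carbons with one double bond, C5-C3. C5 carries a carbon with two methoxy groups, and C3 carries one hydrogen. Two bonds form, C9-C5 and C1-C3. The product has two five-membered rings that share one bond.

As drawn, from left to right, this step is a 1,3-dipolar cycloaddition of a nitrile ylide to an alkene.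

From the structures alone, what would one say? The forecaster reasoned that this dipole was among the most reactive of its kind. The forecaster judged the alkene to be essentially unactivated. It reasoned that making a quaternary carbon at C5 should add some cost to the barrier. The forecaster expected the ring closure to release energy, since two sigma bonds would replace two pi bonds and the charge separation of the dipole would be relieved. It thought that the new fused ring system should take some of that energy back.

Now for the energies: the level is ωB97M-V/def2-TZVP//B3LYP-D3(BJ)/def2-SVP in the gas phase, the energies are given in electronic energy and a barrier is counted from the separated molecules, unless something else is named. On that footing, the calculation gives a 7.6 kcal/mol barrier at ωB97M-V/def2-TZVP//B3LYP-D3(BJ)/def2-SVP in the gas phase, in electronic energy, above the separated molecules. Concerning this barrier, the blind forecast of 8.0 kcal/mol for the barrier in electronic energy above the separated molecules at ωB97M-V/def2-TZVP//B3LYP-D3(BJ)/def2-SVP in the gas phase turned out 0.4 kcal/mol too high, which counts as a hit.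

Next comes the starting point of the count. Two partners can also begin from the complex that they form. From that complex, the same saddle point has a 12.4 kcal/mol barrier at ωB97M-V/def2-TZVP//B3LYP-D3(BJ)/def2-SVP in the gas phase, in electronic energy, above the complex of the two partners. The gap between the two zeros can also be read at the level of the geometries. Counted from the complex of the two partners the barrier in electronic energy at B3LYP-D3(BJ)/def2-SVP in the gas phase is 6.6 kcal/mol higher than counted from the separated molecules. The depth of the complex is no sharp number here: in a double-zeta basis close partners borrow each other's basis functions, and that lowers both the complex and the transition state by a few kcal/mol against the separated molecules.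

Now keep the structures and change the method. Side by side, one set of structures, the saddle point and the minima on both sides as optimised at B3LYP-D3(BJ)/def2-SVP, gives a barrier in electronic energy above the separated molecules in the gas phase of 4.5 kcal/mol at B3LYP-D3(BJ)/def2-SVP, 6.1 kcal/mol at PBE0-D3(BJ)/def2-TZVP, 6.8 kcal/mol at ωB97X-D/def2-SVP and 7.6 kcal/mol at ωB97M-V/def2-TZVP. Read as a shift, going from B3LYP-D3(BJ)/def2-SVP to PBE0-D3(BJ)/def2-TZVP//B3LYP-D3(BJ)/def2-SVP, in electronic energy in the gas phase, raises the barrier, counted from the separated molecules, by 1.6 kcal/mol. Beside it, going from B3LYP-D3(BJ)/def2-SVP to ωB97X-D/def2-SVP//B3LYP-D3(BJ)/def2-SVP, in electronic energy in the gas phase, raises the barrier, counted from the separated molecules, by 2.3 kcal/mol.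

Last comes the continuum around the molecules. One solvent first: going from the gas phase to a conductor-like polarizable continuum model of acetonitrile at B3LYP-D3(BJ)/def2-SVP, in electronic energy, raises the barrier, counted from the separated molecules, by 2.6 kcal/mol, and going from the gas phase to the SMD (solvation model based on density) continuum model of acetonitrile at B3LYP-D3(BJ)/def2-SVP, in electronic energy, raises the barrier, counted from the separated molecules, by 2.6 kcal/mol. A second solvent comes next: going from the gas phase to a conductor-like polarizable continuum model of toluene at B3LYP-D3(BJ)/def2-SVP, in electronic energy, raises the barrier, counted from the separated molecules, by 1.4 kcal/mol, and going from the gas phase to the SMD (solvation model based on density) continuum model of toluene at B3LYP-D3(BJ)/def2-SVP, in electronic energy, raises the barrier, counted from the separated molecules, by 1.5 kcal/mol.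

Where does the step lead? The path shows a reaction energy of -63.4 kcal/mol at B3LYP-D3(BJ)/def2-SVP in the gas phase, in electronic energy, between the minima at the two ends of the path. It also carries a reaction energy of -71.2 kcal/mol at ωB97M-V/def2-TZVP//B3LYP-D3(BJ)/def2-SVP in the gas phase, in electronic energy, between the minima at the two ends of the path. The separated species give a reaction energy of -77.4 kcal/mol at ωB97M-V/def2-TZVP//B3LYP-D3(BJ)/def2-SVP in the gas phase, in electronic energy, between the separate, relaxed molecules of the two sides. The blind forecast of -62.0 kcal/mol for the reaction energy in electronic energy between the separate, relaxed molecules of the two sides at ωB97M-V/def2-TZVP//B3LYP-D3(BJ)/def2-SVP in the gas phase turned out 15.4 kcal/mol too high.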